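`CC(C)(C)[C:4]1([Se@:1](C)=[O:7])CC[CH2:3]1>>C[Se:1][OH:7].CC(C)(C)[C:4]1=[CH:3]CC1`

`COC(OC)[C:4]1([Se@@:1](C)=[O:7])CC[CH2:3]1>>COC(OC)[C:4]1=[CH:3]CC1.C[Se:1][OH:7]`

The two reactions drawn here belong to one class: read from left to right, each is a selenoxide syn elimination.

The single change between the two structures lies on C4: the tert-butyl member carries a tert-butyl group there, a carbon bearing three methyl groups, and the dimethoxymethyl member carries a dimethoxymethyl group, a carbon bearing two methoxy groups and one hydrogen. Each reactant is a selenoxide built on a four-membered carbon ring. The ring carbon C4 bears the selenium atom Se1, which also carries a methyl group and the oxygen O7. Next to C4 in the ring stands the methylene carbon C3, and one of its two hydrogens is H3. In both reactions the H3-O7 bond forms and the H3-C3 bond breaks. In the same step the C4-Se1 bond breaks, Se1-O7 drops to a single bond and C3-C4 rises to a double bond. The changed group is therefore attached directly to a reacting atom, C4, and stands one atom away from C3. Each reaction gives two products. One is the same selenenic acid in both, with Se1 bearing the methyl group and O7, and O7 bearing the former H3. The other is a cyclobutene with its double bond between C3 and C4, and with the tert-butyl group or the dimethoxymethyl group on C4.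

Both kinds of energy rest on the geometries computed at B3LYP-D3(BJ)/def2-SVP, and the harmonic frequencies are computed there too; gaps of 1.0 kcal/mol or less are left uncalled; the numbers compared are barriers at B3LYP-D3(BJ)/def2-SVP in the gas phase; a barrier means, for both members, the height above the reactant at its lowest located minimum; a free energy here means 298.15 K and an ideal gas at 1 atm for every molecule.

The tert-butyl member comes to a barrier of 17.0 kcal/mol in electronic energy, the dimethoxymethyl member to one of 19.5 kcal/mol: the two lie 2.5 kcal/mol apart, and the tert-butyl member has the lower barrier.

In free energy one finds a barrier of 13.0 kcal/mol for the tert-butyl member and of 16.3 kcal/mol for the dimethoxymethyl member; the gap is 3.3 kcal/mol, and the lower barrier is the tert-butyl member's.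

Going from electronic energy to free energy, the barrier of the tert-butyl member moves by -4.0 kcal/mol, that of the dimethoxymethyl member by -3.2 kcal/mol: the gap (the dimethoxymethyl member's barrier less the tert-butyl member's) goes from +2.5 kcal/mol to +3.3 kcal/mol and so moves by 0.8 kcal/mol.

Taking the counted pairs of the class together, 76 pairs of 74 reactions, the median size of a barrier's move is 3.9 kcal/mol, that of a gap's move 0.4 kcal/mol; 0.9 kcal/mol or less is the move of eight gaps in ten; of the 50 pairs with a called gap in electronic energy the order is the same in free energy for 40, the other way round for 1 and too close to call for 9; the class's count takes in this pair too.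

Where a further pair of the class comes in, what the gap is in electronic energy serves as the estimate in free energy, and eight of ten stay within 0.9 kcal/mol of that; against a gap's 0.4 kcal/mol, a barrier's own median move is 3.9 kcal/mol: twice as much or more; these numbers are on the change of the kind of energy alone, not on how true the harmonic treatment is.

This pair's own move of the gap, 0.8 kcal/mol, lies within the 0.9 kcal/mol that covers eight cases of ten; and the order stands: the lower barrier is the tert-butyl member's in electronic energy and in free energy.

How often such an estimate holds was counted on some computed cases of the class; for further cases it may hold less often.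

B3LYP-D3(BJ)/def2-SVP puts the electronic barriers too low: on the same geometries ωB97M-V/def2-TZVP gives 24.5 kcal/mol for the tert-butyl member and 29.0 kcal/mol for the dimethoxymethyl member.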